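Look at the board with me: `CO[C:3](=O)[C@@:9]1(C)[CH:1]=[CH:4][CH:2]=[C:8]1OC(C)=O>>CO[C:3](=O)[C@@H:1]1[C:9](C)=[C:8](OC(C)=O)[CH:2]=[CH:4]1`. The forecaster thought of the ring before anything else, and it pictured the carbonyl carbon C3 walking from one ring carbon to the next.

The step drawn here, read from left to right, is a [1,5]-sigmatropic shift of an acyl group around a cyclopentadiene ring.

Now read the drawing for yourself. What do you have on the left? You have a ring of five carbons: C9, C1, C4, C2 and C8. C9 is the saturated one. It carries a methyl group and the ester group, whose carbonyl carbon is C3. C8 carries the acetoxy group, and C1 carries a hydrogen. The two ring double bonds are drawn between C1 and C4 and between C2 and C8. Which bonds must change? C3-C9 breaks and C3-C1 forms. C1 is joined to C9, so the ester group moves by one ring position. On the right, C1 is the saturated ring carbon, holding its hydrogen and the ester group. The double bonds are now drawn between C9 and C8 and between C2 and C4, and the methyl group stays on C9.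

What can you reason out from the structures alone? The forecaster reasoned that a carbonyl group could accept electron density from the diene while its bond to C9 loosened. The forecaster pictured C3 bridging C9 and C1 at the transition state. How high should the climb be? The forecaster judged that it should be lower than for a simple alkyl group, yet still a real climb. It reasoned that the barrier should combine an electronic cost with the entropy lost in a rigid bridged arrangement. And what of the saddle point itself? The forecaster argued that a shift with a bridging atom should have a central transition state, with two partial bonds of nearly equal length. It expected the step to run downhill, which should leave the partial bond to C1 the longer of the two.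

Now leave the structures and turn to the calculation. The setting, unless another is named: free energy (low modes after Grimme, 1 M), ωB97M-V/def2-TZVP//B3LYP-D3(BJ)/def2-SVP, the gas phase, with a barrier measured from the minimum at the reactant end of the path.

How high is the climb? The calculation gives a barrier that comes to 28.5 kcal/mol in free energy (low modes after Grimme, 1 M) above the minimum at the reactant end of the path at ωB97M-V/def2-TZVP//B3LYP-D3(BJ)/def2-SVP in the gas phase. The blind forecast of 25.0 kcal/mol for the barrier in free energy (low modes after Grimme, 1 M) above the minimum at the reactant end of the path at ωB97M-V/def2-TZVP//B3LYP-D3(BJ)/def2-SVP in the gas phase came out 3.5 kcal/mol too low.

And where does the path end? Next comes a reaction energy that comes to -4.1 kcal/mol in free energy (low modes after Grimme, 1 M) between the minima at the two ends of the path at ωB97M-V/def2-TZVP//B3LYP-D3(BJ)/def2-SVP in the gas phase.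

What about the geometry? Begin with the new bond, with C3-C1 measuring 1.52 Å at the product end of the path. Go back along the path and you find C3-C1 measuring 1.88 Å at the transition state. The forecast of 2.16 Å for C3-C1 came out 0.28 Å too long.

Now take the bond that breaks. Its starting point is C3-C9 measuring 1.53 Å at the reactant end of the path, and next comes C3-C9 measuring 1.88 Å at the transition state. The forecast of 2.10 Å for C3-C9 came out 0.22 Å too long.

Put the two side by side. C3-C1 at the transition state, 1.88 Å, and C3-C9, 1.88 Å, are about the same. Along the path the bonds change in one stage.

Before you look at the electrons, you need one more convention: charges are IAO charges and bond orders are Wiberg bond orders in the IAO basis, at B3LYP-D3(BJ)/def2-SVP. What happens at the migrating carbon? The path starts with a charge of 0.53 e on C3 at the reactant end of the path, and the saddle point has a charge of 0.52 e on C3 at the transition state. At the carbon it leaves, you start from a charge of -0.03 e on C9 at the reactant end of the path and come to a charge of -0.01 e on C9 at the transition state. At the carbon it reaches, you start from a charge of -0.15 e on C1 at the reactant end of the path and come to a charge of -0.15 e on C1 at the transition state.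

Now the bonds of the ring. Here you find a bond order of 1.28 for C9-C8 and a bond order of 1.43 for C4-C2, the two bonds drawn single on the left. The two drawn double on the left come with a bond order of 1.35 for C1-C4 and a bond order of 1.41 for C2-C8.

Around the migrating carbon you see a bond order of 0.44 for C3-C1 and a bond order of 0.43 for C3-C9. How far have these two come? C3-C1 has covered 45% of the way to its product bond order, and C3-C9 has covered 54% of the way to its product bond order. The two forming and breaking bonds have made 50% of their change in bond order on average. The blind forecast that the transition state would be central holds: the saddle point is central.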